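A: The forecaster saw the two structures, the bonds that change and what was asked, and it saw no number of any calculation. The reaction as drawn is `c1(ccc(cc1)F)/[N:8]=[CH:2]\c1ccsc1-c1ccccc1.C1CC[C:4](=[CH:6]C1)[N:7]1[C@@H](CCC1)[C:1]([OH:3])=O>>c1cc([C@H:2]([NH:8]c2ccc(F)cc2)[C@H:6]2/[C:4](=[N+:7]3/[C@H]([C:1](=O)[O-:3])CCC3)CCCC2)c(s1)-c1ccccc1`.

B: What can anyone read off that drawing?

A: As drawn, the step is an addition of a proline enamine to an imine. On the left C2 is the imine carbon, joined to N8 by a double bond and carrying the phenyl-bearing thiophene, and N8 carries the fluorophenyl ring. In the cyclohexanone proline enamine, N7 of the proline ring is bonded to C4, a double bond joins C4 and C6, and H3 is bonded to O3 of the acid group. Between the two sides, C2-C6 forms, N8-H3 forms and H3-O3 breaks. C4-C6 drops to a single bond, N7-C4 turns into a double bond and N8-C2 becomes single. The product carries a positive charge on N7 and a negative charge on O3.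

B: What did the forecaster make of that?

A: The forecaster expected C6 to attack C2 and the acid to hand H3 to N8 in one cyclic transition state.

B: Where did it put the proton?

A: The forecaster mistakenly judged N8 to be much more basic than the carboxylate, though an N-aryl imine nitrogen is a weak base that gains such basicity only as the carbon-carbon bond forms. It expected H3 to be stretched from O3 and near the middle between O3 and N8.

B: And the new carbon-carbon bond?

A: The forecaster thought C2-C6 would be long but committed for a polar addition helped by proton transfer.

B: How did it reach a barrier?

A: The forecaster reasoned that pairing the two molecules beforehand should pay for the entropy lost. It argued that the cyclic ordering would freeze further low modes. It thought charge separation in the gas phase would add cost. It judged the barrier from those three items.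

B: What stands against that?

A: Both geometries and energies were taken from the neural network potential OrbMol v2. The scale is gas-phase free energy (298 K, 1 atm, low modes after Grimme), from the partners' complex.

B: How high is the step?

A: The step has a barrier that comes to 17.1 kcal/mol. The blind forecast of 13.0 kcal/mol for the barrier turned out 4.1 kcal/mol too low. One arrangement and conformer of the partners was followed, and a lower one is not ruled out.

B: And the two sides against each other?

A: This step carries a reaction energy that comes to 0.1 kcal/mol from one end of the path to the other.

B: What do the bonds beside the reacting atoms show at the transition state?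

A: GFN2-xTB supplied the Wiberg bond orders. The enamine side has C4-C6 with a bond order of 1.41 at the saddle and N7-C4 with a bond order of 1.33. For the imine and the acid group there are N8-C2 with a bond order of 1.40 and O3-C1 with a bond order of 1.41.

B: Now the new carbon-carbon bond?

A: Its bond order appears as C2-C6 with a bond order of 0.28. The computation yields a C2-C6 length of 1.56 Å in the path's last minimum and C2-C6 measuring 2.31 Å at the saddle. The forecast of 2.05 Å for C2-C6 ended up 0.26 Å too short.

B: And the proton, between O3 and N8?

A: The saddle point shows N8-H3 with a bond order of 0.77 and H3-O3 with a bond order of 0.12. The nitrogen side has N8-H3 measuring 1.02 Å at the product end and N8-H3 measuring 1.06 Å at the saddle. For the bond that breaks, the geometries give H3-O3 of length 0.98 Å at the path's start and H3-O3 measuring 1.56 Å at the transition state. The guess of 1.25 Å for H3-O3 proved 0.31 Å too short. The potential was trained to match ωB97M-V in def2-TZVPD. A fit to DFT on related steps lowered the energy of the saddle point by three tenths of a kcal/mol.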